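How high is the barrier for taking dihydrogen out of this ring, and how much does that number differ from one level of theory to another?

Let us start with the drawing, `COc1cccc([C:1]2=[CH:4][CH2:6]N(C)[CH2:3]2)c1>>COc1cccc(-[c:1]2[cH:4][cH:6]n(C)[cH:3]2)c1.[H][H]`. The five-membered ring holds C1, C4, C6, the nitrogen and C3, and the nitrogen carries a methyl group. C1 carries an aryl ring with a methoxy group on it, and C1 is double-bonded to C4, which has one hydrogen of its own. C6 and C3 are the two methylene carbons of the ring. Each is bonded to the nitrogen, C6 on the side of C4 and C3 on the side of C1, and each gives up one hydrogen: H6 from C6, H3 from C3.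

The step drawn here, read from left to right, is a loss of dihydrogen from a five-membered ring (a 1,4-elimination across the ring).

Now read the bonds. H6-C6 and C3-H3 break, and H6-H3 forms. In the ring of the product, C6-C4 rises to a double bond, C1-C3 rises to a double bond, and C4-C1 drops to a single bond.

The saddle point for these changes and the minima on both sides were optimised at B3LYP-D3(BJ)/def2-SVP. Every other level here is a single point on those same geometries. How high does the saddle point stand above the reactant? What does each of the other levels do to that barrier? And what separates the two sides of the step?

What follows is electronic energy at B3LYP-D3(BJ)/def2-SVP in the gas phase wherever nothing else is named, with each barrier counted from the reactant at its lowest located minimum.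

Take the other levels one at a time. The first case differs in basis set alone: going from B3LYP-D3(BJ)/def2-SVP to B3LYP-D3(BJ)/6-31G(d)//B3LYP-D3(BJ)/def2-SVP, in electronic energy in the gas phase, raises the barrier, counted from the reactant at its lowest located minimum, by 2.8 kcal/mol. Next comes a different functional on that basis set: going from B3LYP-D3(BJ)/def2-SVP to M06-2X/6-31G(d)//B3LYP-D3(BJ)/def2-SVP, in electronic energy in the gas phase, raises the barrier, counted from the reactant at its lowest located minimum, by 4.4 kcal/mol. The third case differs in both functional and basis set: going from B3LYP-D3(BJ)/def2-SVP to ωB97M-V/def2-TZVP//B3LYP-D3(BJ)/def2-SVP, in electronic energy in the gas phase, raises the barrier, counted from the reactant at its lowest located minimum, by 2.2 kcal/mol. The fourth keeps the basis set of the geometry's own level and differs in functional: going from B3LYP-D3(BJ)/def2-SVP to ωB97X-D/def2-SVP//B3LYP-D3(BJ)/def2-SVP, in electronic energy in the gas phase, raises the barrier, counted from the reactant at its lowest located minimum, by 3.2 kcal/mol. The fifth is that same functional with a second basis set: going from B3LYP-D3(BJ)/def2-SVP to ωB97X-D/def2-TZVP//B3LYP-D3(BJ)/def2-SVP, in electronic energy in the gas phase, raises the barrier, counted from the reactant at its lowest located minimum, by 3.6 kcal/mol.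

Now for the heights themselves, in the same order. The barrier in electronic energy above the reactant at its lowest located minimum in the gas phase, always with the saddle point and the minima on both sides as optimised at B3LYP-D3(BJ)/def2-SVP, comes to 45.9 kcal/mol at B3LYP-D3(BJ)/def2-SVP, 48.7 kcal/mol at B3LYP-D3(BJ)/6-31G(d), 50.3 kcal/mol at M06-2X/6-31G(d), 48.0 kcal/mol at ωB97M-V/def2-TZVP, 49.1 kcal/mol at ωB97X-D/def2-SVP and 49.4 kcal/mol at ωB97X-D/def2-TZVP.

That leaves the two sides of the step, the ring `COc1cccc(C2=CCN(C)C2)c1` on the left, and `COc1cccc(-c2ccn(C)c2)c1` with dihydrogen on the right. Between them the calculation places a reaction energy of 4.9 kcal/mol in electronic energy between the separate, relaxed molecules of the two sides at B3LYP-D3(BJ)/def2-SVP in the gas phase. On the same geometries there stands a reaction energy of 7.1 kcal/mol in electronic energy between the separate, relaxed molecules of the two sides at B3LYP-D3(BJ)/6-31G(d)//B3LYP-D3(BJ)/def2-SVP in the gas phase. Beside it comes a reaction energy of 7.9 kcal/mol in electronic energy between the separate, relaxed molecules of the two sides at M06-2X/6-31G(d)//B3LYP-D3(BJ)/def2-SVP in the gas phase. Then there is a reaction energy of 6.5 kcal/mol in electronic energy between the separate, relaxed molecules of the two sides at ωB97M-V/def2-TZVP//B3LYP-D3(BJ)/def2-SVP in the gas phase. The last two entries are a reaction energy of 7.6 kcal/mol in electronic energy between the separate, relaxed molecules of the two sides at ωB97X-D/def2-SVP//B3LYP-D3(BJ)/def2-SVP in the gas phase and a reaction energy of 6.9 kcal/mol in electronic energy between the separate, relaxed molecules of the two sides at ωB97X-D/def2-TZVP//B3LYP-D3(BJ)/def2-SVP in the gas phase.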